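Start with the drawn structures: `N[CH2:1][CH:6](N)[CH:9]=[C:3]=[O:2]>>[O+:2]#[C-:3].N[CH2:1]/[CH:9]=[CH:6]\N`. C1 is a methylene carbon that bears an amino group. C6 bears the second amino group and is bonded to both C1 and C9. C9 is joined by a double bond to C3, and C3 by a double bond to O2, so the chain ends in two cumulated double bonds. What must change? The new bond C1-C9 forms, C9-C3 breaks and C6-C1 breaks. C6-C9 rises to a double bond, and C3-O2 to a triple bond. C3 and O2 leave as carbon monoxide, and each amino group stays on its own carbon.

What has to be known before a barrier for this step can be quoted? First, where the geometries come from. The saddle point and the minima on both sides were optimised at B3LYP-D3(BJ)/def2-SVP. Energies are given in electronic energy at B3LYP-D3(BJ)/def2-SVP in the gas phase, unless something else is named, and a barrier is counted from the minimum at the reactant end of the path. How high is the saddle point at the level of those geometries? The calculation gives a barrier of 76.4 kcal/mol in electronic energy above the minimum at the reactant end of the path at B3LYP-D3(BJ)/def2-SVP in the gas phase. And how do the two ends of the path compare? Next comes a reaction energy in electronic energy between the minima at the two ends of the path at B3LYP-D3(BJ)/def2-SVP in the gas phase that comes to 1.2 kcal/mol.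

A sceptic asks what these numbers depend on. What does another level return on the same geometries, and by how much does the barrier shift?

Take B3LYP/def2-SVP as the first single point. The calculation finds a barrier of 77.2 kcal/mol in electronic energy above the minimum at the reactant end of the path at B3LYP/def2-SVP//B3LYP-D3(BJ)/def2-SVP in the gas phase. Beside it stands a reaction energy in electronic energy between the minima at the two ends of the path at B3LYP/def2-SVP//B3LYP-D3(BJ)/def2-SVP in the gas phase that comes to 1.0 kcal/mol. How large is the shift? Going from B3LYP-D3(BJ)/def2-SVP to B3LYP/def2-SVP//B3LYP-D3(BJ)/def2-SVP, in electronic energy in the gas phase, moves the barrier, counted from the minimum at the reactant end of the path, by 0.8 kcal/mol, which counts as about the same.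

That test leaves the basis set untouched, so one more single point is needed, with another functional and another basis set. What barrier appears there? This single point yields a barrier of 82.2 kcal/mol in electronic energy above the minimum at the reactant end of the path at M06-2X/def2-TZVP//B3LYP-D3(BJ)/def2-SVP in the gas phase. And what becomes of the two ends of the path? Here the result is a reaction energy in electronic energy between the minima at the two ends of the path at M06-2X/def2-TZVP//B3LYP-D3(BJ)/def2-SVP in the gas phase that comes to -1.7 kcal/mol. What, then, is the shift in the barrier against the level of the geometries? Going from B3LYP-D3(BJ)/def2-SVP to M06-2X/def2-TZVP//B3LYP-D3(BJ)/def2-SVP, in electronic energy in the gas phase, raises the barrier, counted from the minimum at the reactant end of the path, by 5.9 kcal/mol.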